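`c1ccc([CH:7]=[N+:4]=[N-:1])cc1.CS[C:5]#[C:8]C>>CS[C:5]1=[C:8](C)[C@H:7](c2ccccc2)[N:4]=[N:1]1`

`C[CH:7]=[N+:4]=[N-:1].CS[C:5]#[C:8]C>>CS[C:5]1=[C:8](C)[C@@H:7](C)[N:4]=[N:1]1`

The two reactions drawn here belong to one class: read from left to right, each is a 1,3-dipolar cycloaddition of a diazo compound to an alkyne.

The single change between the two drawings is the group on C7: the phenyl member has a phenyl ring there, the methyl member a methyl group. Everything else is shared. C7 is the carbon end of the diazo unit. It carries one hydrogen and the changed group, and it is double-bonded to N4, which bears the positive charge and is in turn double-bonded to N1, the end nitrogen with the negative charge. The partner in both reactions is the same alkyne: C5 bears a methylthio group, C8 carries a methyl group of its own, and a triple bond joins the two carbons. Two bonds form, C7-C8 and N1-C5, and no bond breaks outright as drawn. C7-N4 drops to a single bond, and C8-C5 drops to a double bond. The changed group sits directly on an atom that gains a bond: C7, one end of the new C7-C8 bond. Each product is a five-membered ring of C5, C8, C7, N4 and N1, with double bonds between N1 and N4 and between C5 and C8. The methylthio group stays on C5, and C7 is now a saturated ring carbon that keeps its hydrogen and the phenyl ring or methyl group.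

The geometries come from B3LYP-D3(BJ)/def2-SVP for both levels; both members' barriers are counted from the separated molecules; electronic energy and the gas phase apply to every barrier here; no lower barrier is named where the two lie within 1.0 kcal/mol.

At B3LYP/def2-SVP, the phenyl member has a barrier of 21.4 kcal/mol and the methyl member one of 18.6 kcal/mol; the gap is 2.8 kcal/mol, and the lower barrier is the methyl member's.

The barriers at B3LYP-D3(BJ)/def2-SVP are 12.5 kcal/mol for the phenyl member and 11.4 kcal/mol for the methyl member: the two lie 1.1 kcal/mol apart, and the methyl member has the lower barrier.

The barriers move by -8.9 kcal/mol for the phenyl member and by -7.2 kcal/mol for the methyl member between B3LYP/def2-SVP and B3LYP-D3(BJ)/def2-SVP; the methyl member's barrier less the phenyl member's makes a gap of -2.8 kcal/mol before the change and of -1.1 kcal/mol after, a move of 1.7 kcal/mol.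

Among 407 counted pairs that 380 reactions of the class form, barriers move by 7.0 kcal/mol in the median, gaps by 0.7 kcal/mol, each taken without its sign; in eight of ten pairs the gap moves by 1.7 kcal/mol at most; where the gap is called at B3LYP/def2-SVP, in 283 pairs, the order holds at B3LYP-D3(BJ)/def2-SVP in 221, turns in 13 and is too close to call in 49; the count takes in this pair too.

As for a further pair of this class, the gap at B3LYP/def2-SVP stands for the gap at B3LYP-D3(BJ)/def2-SVP, give or take 1.7 kcal/mol in eight cases of ten; against a gap's 0.7 kcal/mol, a barrier's own median move is 7.0 kcal/mol: twice as much or more; these numbers are on the change of level alone, not on how true either level is.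

Here the gap moves by 1.7 kcal/mol, which is within the allowance of 1.7 kcal/mol; the methyl member has the lower barrier at B3LYP/def2-SVP and at B3LYP-D3(BJ)/def2-SVP alike: the order holds.

How often such an estimate holds was counted on some computed cases of the class; for further cases it may hold less often.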